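In `CC(C)(C)O/[CH:1]=[CH:6]/[CH2:3][B:9](C)C>>CC(C)(C)O[C@H:1]([B:9](C)C)[CH:6]=[CH2:3]`, one bond has to be made, B9-C1, and one has to be broken, B9-C3. The step drawn here, read from left to right, is a 1,3-borotropic shift of an allylboron compound. The reactant is a neutral open-chain molecule with no ring and no formal charge. Its reacting chain runs C1, C6, C3, with a double bond between C1 and C6, drawn with the E configuration, and a single bond between C6 and C3. C1 carries one hydrogen and an oxygen, and that oxygen carries a tert-butyl group, which makes the substituent on C1 a tert-butoxy group. C6 carries one hydrogen beyond its two chain neighbours. C3 is a methylene carbon, and it holds the boron in the reactant. B9 has three bonds, two to methyl groups and one to C3. The two methyl groups stay on B9 and the tert-butoxy oxygen stays on C1 on both sides of the arrow, and the two structures are isomers, with the same atoms in the same numbers. In the product, B9-C1 is the new bond, C3-C6 rises to a double bond, and C6-C1 drops to a single bond, which leaves C3 as a methylene end with no bond to boron. C1 now bears hydrogen, the tert-butoxy oxygen, B9 and C6, four different substituents, and it is a stereocentre, drawn as a single enantiomer. The geometries come from B3LYP-D3(BJ)/def2-SVP; the barriers, electronic energies in the gas phase, count from the reactant at its lowest located minimum. At M06-2X/def2-TZVP this step's barrier is 14.5 kcal/mol, at ωB97M-V/def2-TZVP 15.7 kcal/mol: a move by +1.2 kcal/mol. Among the 87 steps of its class computed alike the median move is +1.6 kcal/mol; between +1.2 kcal/mol and +1.8 kcal/mol lie eight of ten: this step lies at the lower edge of that span. What to allow for on a next step of this class computed alike: 0.4 kcal/mol around the barrier at M06-2X/def2-TZVP with the class's median added, as in eight of ten or more of these steps. This step's own sum, 16.1 kcal/mol, misses its barrier at ωB97M-V/def2-TZVP by 0.4 kcal/mol: within the allowance; taken as it is, the barrier at M06-2X/def2-TZVP misses that at ωB97M-V/def2-TZVP by 1.2 kcal/mol; this step is itself among the 87 steps counted.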